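Let us start with what the drawing alone tells us. One partner is `Br[C:3]#[N+:6][O-:7]`: C3 carries the bromine and is triply bonded to N6, which bears the formal positive charge, and O7 at the other end bears the negative one. The other partner is `CC[C:2](C(=O)OC)=[CH2:8]`: C8 is a plain methylene end, while C2 carries both an ethyl group and the methyl ester group. So the alkene has one end with only hydrogens and one end with two carbon substituents.

Now we read off the product, `CC[C@@:2]1(C(=O)OC)[O:7][N:6]=[C:3](Br)[CH2:8]1`. C3-C8 forms and O7-C2 forms, so the oxygen ends up on the substituted carbon and the bromine-bearing carbon on the methylene end. C3-N6 drops to a double bond, and C8-C2 drops to a single bond. The product holds a ring of five atoms as drawn, and C2 becomes a stereocentre with four different neighbours. At the saddle point the reacting atoms form a ring of five atoms, and the ester carbonyl group is s-cis to the reacting C8-C2 double bond.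

The saddle point and the minima on both sides were optimised at B3LYP-D3(BJ)/def2-SVP in the gas phase; every other level we bring in is a single point on those structures.

What do we want to know? How high is the barrier for bringing these two molecules through that saddle point? And how far does the answer differ when we keep the structures and change the level?

We need a convention before any energy goes on the board: unless something else is named, an energy here is an electronic energy at B3LYP-D3(BJ)/def2-SVP in the gas phase, and a barrier is counted from the separated molecules. To begin, the calculation finds a barrier of 2.3 kcal/mol in electronic energy above the separated molecules at B3LYP-D3(BJ)/def2-SVP in the gas phase.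

Three single points remain, and we write them up one after another. On the same structures we get a barrier of 9.2 kcal/mol in electronic energy above the separated molecules at B3LYP/def2-SVP//B3LYP-D3(BJ)/def2-SVP in the gas phase. The next line on the board holds a barrier of 7.3 kcal/mol in electronic energy above the separated molecules at B3LYP/6-31G(d)//B3LYP-D3(BJ)/def2-SVP in the gas phase. The last one on the board returns a barrier of 3.1 kcal/mol in electronic energy above the separated molecules at PBE0-D3(BJ)/def2-SVP//B3LYP-D3(BJ)/def2-SVP in the gas phase.

The reaction energies get their own corner. Here the computed result is a reaction energy in electronic energy between the separate, relaxed molecules of the two sides at B3LYP-D3(BJ)/def2-SVP in the gas phase that comes to -49.5 kcal/mol. Then we write down a reaction energy in electronic energy between the separate, relaxed molecules of the two sides at B3LYP/def2-SVP//B3LYP-D3(BJ)/def2-SVP in the gas phase that comes to -42.7 kcal/mol. Beside it stands a reaction energy in electronic energy between the separate, relaxed molecules of the two sides at B3LYP/6-31G(d)//B3LYP-D3(BJ)/def2-SVP in the gas phase that comes to -48.2 kcal/mol. The fourth entry is a reaction energy in electronic energy between the separate, relaxed molecules of the two sides at PBE0-D3(BJ)/def2-SVP//B3LYP-D3(BJ)/def2-SVP in the gas phase that comes to -55.9 kcal/mol.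

Now the shifts of the barrier, in the same order. Going from B3LYP-D3(BJ)/def2-SVP to B3LYP/def2-SVP//B3LYP-D3(BJ)/def2-SVP, in electronic energy in the gas phase, raises the barrier, counted from the separated molecules, by 6.9 kcal/mol. Going from B3LYP-D3(BJ)/def2-SVP to B3LYP/6-31G(d)//B3LYP-D3(BJ)/def2-SVP, in electronic energy in the gas phase, raises the barrier, counted from the separated molecules, by 5.0 kcal/mol. Going from B3LYP-D3(BJ)/def2-SVP to PBE0-D3(BJ)/def2-SVP//B3LYP-D3(BJ)/def2-SVP, in electronic energy in the gas phase, moves the barrier, counted from the separated molecules, by 0.9 kcal/mol, which counts as about the same.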